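The step as drawn is `C/[N+:9]([CH2-:8])=[CH:1]/[C:5](C)=O.CO[C:2](C)=[CH2:4]>>CO[C@@:2]1(C)[CH2:8][N:9](C)[C@H:1]([C:5](C)=O)[CH2:4]1`. The step drawn here, read from left to right, is a 1,3-dipolar cycloaddition of an azomethine ylide to an alkene. An acetyl group sits on C1, joined through C5, and C1 also carries one hydrogen. C1 is doubly bonded to N9, which bears the positive formal charge and a methyl group; N9 is singly bonded to C8, a methylene end with the negative formal charge. The alkene is a methyl enol ether: C2 carries a methoxy group and a methyl group, and C4 is a terminal methylene carbon doubly bonded to C2. The new bond C1-C4 forms between the acetyl-bearing end of the ylide and the methylene carbon of the alkene, and the new bond C8-C2 forms between the other end of the ylide and the carbon bearing the methoxy group. C4-C2 drops to a single bond, and so does C1-N9. The product is a five-membered nitrogen ring in which N9 carries no formal charge, and C1 and C2 are stereocentres as drawn. The level is B3LYP-D3(BJ)/def2-SVP throughout, and the kind of energy is electronic; the zero of every barrier is the separated molecules; nothing was optimised in a solvent model: the gas-phase geometries are kept, and the energy in such a model is computed on them as they are. This step has a barrier of 9.0 kcal/mol in the gas phase and one of 12.2 kcal/mol in a conductor-like polarizable continuum model of acetonitrile; that makes a shift of +3.2 kcal/mol. With 168 steps of this class counted, the median of the shifts is +2.4 kcal/mol, and +1.6 kcal/mol to +3.5 kcal/mol is the span of eight in ten; this step, itself counted, lies within that span. As for a further step of this class, to get the barrier in the conductor-like model of acetonitrile, add 2.4 kcal/mol to the one in the gas phase; the margin that goes with the estimate is 1.1 kcal/mol, the span's greatest distance from the median; the margin is as wide as the shift scatters in the class and says nothing of a model's accuracy. This step's barrier by the rule is 9.0 kcal/mol plus 2.4 kcal/mol, which is 11.4 kcal/mol; computed in the conductor-like model of acetonitrile, the barrier is 12.2 kcal/mol, so that 0.8 kcal/mol lies between the two, inside the margin; without the 2.4 kcal/mol of the rule the gap is 3.2 kcal/mol.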